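`C[C:5](=O)[O:4]/[CH:7]=[N:3]/c1cc(F)cc(F)c1>>C[C:5](=O)[N:3](c1cc(F)cc(F)c1)[CH:7]=[O:4]`

`CC(C)/[N:3]=[CH:7]/[O:4][C:5](C)=O>>CC(C)[N:3]([C:5](C)=O)[CH:7]=[O:4]`

Taken from left to right as drawn, each of the two reactions is a Mumm rearrangement.

Same in both reactions: an acetyl group with C5 as its carbonyl carbon, a carbon C7 bearing one hydrogen, and the atoms N3 and O4 that link them. On the left-hand side the atoms are linked in the sequence C5, O4, C7, N3: O4 is bonded to C5 and to C7, and C7 carries a double bond to N3. On the right-hand side N3 is the centre: it holds C5 of the acetyl group, C7 of a formyl group, and the varied group, and O4 is the carbonyl oxygen on C7. Relative to the left-hand side, the right-hand side has the new bond N3-C5, and O4-C5 is gone. C7-O4 rises to a double bond and C7-N3 drops to a single bond. The one changed group is the substituent on N3: a 3,5-difluorophenyl ring in the 3,5-difluorophenyl member, an isopropyl group in the isopropyl member. On both sides it stands directly on N3, an atom whose bonds change. In the 3,5-difluorophenyl member a ring carbon makes that attachment, and the two fluorines are further off. In the isopropyl member the central carbon makes it, and the two methyl groups are further off.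

Reaction energies are ranked with their signs, the more negative being the lower, and not ranked at 1.0 kcal/mol or less apart; for both members the reaction energy is taken between the reactant and the product, each at its lowest located minimum, right-hand side less left-hand side; only the kind of energy changes; level and medium stay B3LYP-D3(BJ)/def2-SVP and the gas phase; neither kind of energy has structures of its own: structures and harmonic frequencies are those of B3LYP-D3(BJ)/def2-SVP; the conditions behind a free energy are an ideal gas at 1 atm for each molecule, and 298.15 K. Taken in electronic energy, the reaction energy is -15.2 kcal/mol in the 3,5-difluorophenyl member's case and -16.6 kcal/mol in the isopropyl member's; the two differ by 1.4 kcal/mol, with the isopropyl member the lower. The reaction energies in free energy are -14.0 kcal/mol (the 3,5-difluorophenyl member) and -14.5 kcal/mol (the isopropyl member): too close to call, the difference being 0.5 kcal/mol. The difference, the isopropyl member's reaction energy less the 3,5-difluorophenyl member's, is itself a reaction energy: that of a formal exchange, the isopropyl member's reaction run forwards and the 3,5-difluorophenyl member's run backwards. The 3,5-difluorophenyl member's reaction energy shifts by +1.2 kcal/mol between electronic energy and free energy; the isopropyl member's shifts by +2.1 kcal/mol: the difference goes from -1.4 kcal/mol to -0.5 kcal/mol, a change of 0.9 kcal/mol. In this class, where 141 pairs of 117 reactions are counted, 0.6 kcal/mol is the median size of a difference's change, 1.6 kcal/mol that of a reaction energy's shift; in eight pairs out of ten the change is 1.0 kcal/mol or less; for the 100 pairs that can be ranked in electronic energy, the ranking in free energy is the same in 95, reversed in none and too close to call in 5; this pair was itself counted for the class. On a further pair from this class, carry the difference in electronic energy over unchanged; eight times out of ten the difference in free energy lies within 1.0 kcal/mol of that; in 95 of the 100 ranked pairs the lower member stays the same; for a single reaction energy the median shift is 1.6 kcal/mol: at least twice a difference's 0.6 kcal/mol; the 1.0 kcal/mol reflects how the differences scatter, not how accurate the harmonic treatment is. Held against that rule, this pair's difference changes by 0.9 kcal/mol, within the rule's 1.0 kcal/mol; and a ranking is possible in electronic energy (the isopropyl member lower) but not in free energy.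

How often such an estimate holds was counted on some computed cases of the class; for further cases it may hold less often.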